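`N[NH:1][N:3](O)[CH2:2][CH:8]=O`

Which bonds have to be made and broken among N1, N3, C2 and C8 in `N[NH:1][N:3](O)[CH2:2][CH:8]=O>>O[N:3]=[CH2:2].N[NH:1][CH:8]=O`?

Steps of two public data sets, computed anew, with the same pattern of forming, breaking and order-changing bonds between the same elements make up its class.

What changes between these four atoms? One bond forms and two break. N1-C8 forms. C2-C8 breaks, and N3-N1 breaks. C2-N3 rises to a double bond.

What is the starting molecule? It is a single neutral open chain with no ring. A terminal amino group stands on N1, which also bears one hydrogen and is bonded to N3. N3 has three single bonds: to N1, to the oxygen of a hydroxyl group and to C2. C2 is a methylene carbon bonded to C8, and C8 is the carbon of an aldehyde group, with one hydrogen and a double bond to oxygen. The reacting atoms thus lie in the row N1, N3, C2, C8, and the new bond joins the two ends of that row.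

What sits at these atoms and stays there? The amino group remains on N1, the hydroxyl group on N3 and the carbonyl oxygen on C8. Every hydrogen keeps its atom.

What shape do the reacting atoms take at the saddle point? N1, N3, C2 and C8 form a ring of four atoms, in which N3-N1 and C2-C8 are opposite sides.

What comes out? Two molecules leave the one. The first is an oxime, with its new double bond between C2 and N3. The second is a hydrazide, in which C8 now bears N1.

Counted from the minimum at the reactant end of the path: electronic energies, gas phase, geometries from B3LYP-D3(BJ)/def2-SVP throughout. Between B3LYP/def2-SVP and B3LYP-D3(BJ)/def2-SVP this step's barrier moves by -0.9 kcal/mol: from 48.5 kcal/mol to 47.6 kcal/mol. Its class, 48 steps computed alike, has a median of -0.7 kcal/mol for that change, with eight of ten from -1.4 kcal/mol to 0.0 kcal/mol: this step lies inside that span. What to allow for on a next step of this class computed alike: 0.7 kcal/mol around the barrier at B3LYP/def2-SVP with the class's median added, as in eight of ten or more of these steps. On this step itself 48.5 kcal/mol with the median added gives 47.8 kcal/mol, 0.2 kcal/mol from the 47.6 kcal/mol at B3LYP-D3(BJ)/def2-SVP: within that allowance; taken as it is, the barrier at B3LYP/def2-SVP misses that at B3LYP-D3(BJ)/def2-SVP by 0.9 kcal/mol; this step is one of the 48 steps counted. This step's barrier is better taken from ωB97M-V/def2-TZVP, which on the same geometries gives 56.9 kcal/mol.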